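`C[C:7](=O)[O:5]/[CH:1]=[C:9](/CC#N)[C:6](C)=[O:8]>>C[C:7](=O)[O:8]/[C:6](C)=[C:9](/CC#N)[CH:1]=[O:5]`

`CCC/[C:9](=[CH:1]/[O:5][C:7](C)=O)[C:6](C)=[O:8]>>CCC/[C:9]([CH:1]=[O:5])=[C:6](\C)[O:8][C:7](C)=O`

Each of the two reactions drawn here, read from left to right, is a 1,5-shift of an acyl group between the two oxygens of an enol ester of a 1,3-dicarbonyl compound.

The cyanomethyl member carries a cyanomethyl group on C9, a methylene with a cyano group on it; the propyl member carries a straight three-carbon propyl chain on that same atom, and that is the one change between the two structures. Each starting molecule is an enol acetate: the acetyl carbon C7 is bonded to O5, O5 to the alkene carbon C1, which bears one hydrogen, and C1 is double-bonded to C9. C9 also bears the ketone carbon C6, which has a methyl group and its carbonyl oxygen O8. In both members the new bond O8-C7 forms and O5-C7 breaks. In the same step C1-O5 rises to a double bond, O8-C6 drops to a single bond, C6-C9 rises to a double bond and C9-C1 drops to a single bond. The varied group stands on C9, an atom that takes part in neither O8-C7 nor O5-C7; C9 lies next to C1 and C6, which carry the two oxygens. Each product is again an enol acetate, now on O8 at C6, which keeps its methyl group, with C6 double-bonded to C9; C1 has become an aldehyde carbon, with O5 as its carbonyl oxygen, and C9 keeps its cyanomethyl or propyl group.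

The geometries come from B3LYP-D3(BJ)/def2-SVP for both kinds of energy, the harmonic frequencies from the same level; for either member a barrier is the height above the reactant at its lowest located minimum; which barrier is the lower is said only for gaps over 1.0 kcal/mol; all barriers here come from one level, B3LYP-D3(BJ)/def2-SVP, in the gas phase; 298.15 K and 1 atm, ideal gas, are the conditions of the free energies.

The barriers in electronic energy are 18.0 kcal/mol for the cyanomethyl member and 16.7 kcal/mol for the propyl member; the gap is 1.3 kcal/mol, and the lower barrier is the propyl member's.

For the cyanomethyl member the barrier in free energy is 18.7 kcal/mol, for the propyl member it is 17.7 kcal/mol, a gap of 1.0 kcal/mol: too close to call.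

With the change of the kind of energy the cyanomethyl member's barrier moves by +0.7 kcal/mol and the propyl member's by +1.0 kcal/mol; taken as the propyl member's barrier less the cyanomethyl member's, the gap is -1.3 kcal/mol in electronic energy and -1.0 kcal/mol in free energy, a move of 0.3 kcal/mol.

Taking the counted pairs of the class together, 311 pairs of 235 reactions, a barrier's move has a median size of 0.6 kcal/mol, a gap's move one of 0.4 kcal/mol, and eight of ten gaps move by no more than 0.7 kcal/mol; of the 175 pairs whose gap is called in electronic energy, the order is kept in free energy by 148, turned round by none and too close to call for 27; the count holds this pair too.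

With a further pair of the class in view, the gap in free energy is estimated as the gap in electronic energy, plus or minus 0.7 kcal/mol in eight cases of ten; a barrier by itself moves by 0.6 kcal/mol in the median, more than a gap (0.4 kcal/mol) but less than twice as far; these numbers are on the change of the kind of energy alone, not on how true the harmonic treatment is.

Worked on this pair: a move of 0.3 kcal/mol, within the 0.7 kcal/mol that eight of ten keep; and the order that is called in electronic energy cannot be called in free energy.

How often such an estimate holds was counted on some computed cases of the class; for further cases it may hold less often.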